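`O=[C:8]=[N:7]C(O)O.[H][H]`

Let us start with the ring: N7, C8, Ha and Hb, four atoms, and every bond that changes in this step lies inside it. On the board we have the hydrogen molecule, Ha bonded to Hb, and next to it a chain of oxygen, C8 and N7, with a double bond on each side of C8. Ha goes to C8 and Hb goes to N7. C8-Ha forms, N7-Hb forms, Hb-Ha breaks, and N7-C8 drops to a single bond.

Now we make one change. We write two reactants, `O=[C:8]=[N:7]C(O)O` and `C/C(N)=C(/C)[N:7]=[C:8]=O`. One carries a dihydroxymethyl group on N7, the other a 3-aminobut-2-en-2-yl group on N7. The group is attached directly to a ring atom, and that atom gains a bond in this step. In the first reactant the attached carbon bears two hydroxyl groups; in the second it is one end of a carbon-carbon double bond, with the amino group on the other end.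

What happens to the barrier when one group replaces the other? What happens at N7-Hb, and to the charges around it? We need energies now, and what follows is electronic energy at ωB97M-V/def2-TZVP on geometries from B3LYP-D3(BJ)/def2-SVP in the gas phase wherever nothing else is named, with each barrier counted from the complex of the two partners. From the dihydroxymethyl member to the 3-aminobut-2-en-2-yl member the barrier in electronic energy above the complex of the two partners at ωB97M-V/def2-TZVP//B3LYP-D3(BJ)/def2-SVP in the gas phase goes down by 1.1 kcal/mol, from 60.9 kcal/mol to 59.8 kcal/mol.

Let us turn to the two saddle points, and here charges are IAO charges and bond orders are Wiberg bond orders in the IAO basis, at B3LYP-D3(BJ)/def2-SVP. Our group stands on N7. We open with N7-Hb. The optimised structures have N7-Hb measuring 1.39 Å at the transition state of the dihydroxymethyl member and N7-Hb measuring 1.42 Å at the transition state of the 3-aminobut-2-en-2-yl member. What charge sits on N7 itself? The charge on N7 at the transition state of the dihydroxymethyl member, -0.44 e, is more negative than that at the transition state of the 3-aminobut-2-en-2-yl member, -0.38 e. And on Hb, the hydrogen on its way to N7? The charge on Hb at the transition state of the 3-aminobut-2-en-2-yl member, 0.21 e, is more negative than that at the transition state of the dihydroxymethyl member, 0.25 e.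

The other side of the ring holds C8 and Ha. The two members are about the same in the C8-Ha distance, the Hb-Ha distance, the charge on Ha and the charge on C8, all at the transition state.

How evenly do the bonds change within each structure? At the transition state of the dihydroxymethyl member, Hb-Ha is further along than C8-Ha, and at the transition state of the dihydroxymethyl member, N7-Hb is less advanced than Hb-Ha. Hb-Ha is further along than C8-Ha at the transition state of the 3-aminobut-2-en-2-yl member, and at the transition state of the 3-aminobut-2-en-2-yl member, N7-Hb is less advanced than Hb-Ha. Where on the path do these saddle points stand? The transition state is central in both members.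

The step ends at `O=[CH:8][NH:7]C(O)O` and `C/C(N)=C(/C)[NH:7][CH:8]=O`, with Hb on N7 and Ha on C8. How do the two ends of the path compare? The reaction energy in electronic energy between the minima at the two ends of the path at ωB97M-V/def2-TZVP//B3LYP-D3(BJ)/def2-SVP in the gas phase for the 3-aminobut-2-en-2-yl member, -23.2 kcal/mol, is higher than that for the dihydroxymethyl member, -27.9 kcal/mol.

We close with two further barriers. The calculation also has a barrier of 59.5 kcal/mol in electronic energy above the complex of the two partners at B3LYP-D3(BJ)/def2-SVP in the gas phase for the dihydroxymethyl member. Beside it stands a barrier of 58.7 kcal/mol in electronic energy above the complex of the two partners at B3LYP-D3(BJ)/def2-SVP in the gas phase for the 3-aminobut-2-en-2-yl member.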